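The forecaster's first thought on seeing the step `[BH3-:5][NH3+:4].FC(F)(F)c1ccc([N:7]=[CH2:6])cc1>>[BH2:5][NH2:4].FC(F)(F)c1ccc([NH:7][CH3:6])cc1` was that the two molecules should be complementary in polarity. As drawn, from left to right, this step is a transfer of two hydrogens from an amine borane to an imine. Partner A is `[BH3-:5][NH3+:4]`, which bears N4, H5, H4 and B5, and partner B is `[CH2:6]=[N:7]c1ccc(C(F)(F)F)cc1`, which bears C6 and N7.

In the drawing of partner A, B5 is joined to N4, with a formal negative charge on B5 and a formal positive charge on N4. B5 carries H5, and N4 carries H4. In partner B, C6 is doubly bonded to N7, and N7 is joined to an aryl ring with a trifluoromethyl group in the para position. The new bonds are H5-C6 and H4-N7, while H4-N4 and B5-H5 break. The drawn double bond C6-N7 drops to a single bond. On the product side, N7 carries the former H4 and C6 carries the former H5.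

The forecaster reasoned that C6 would be the electrophilic end of the imine and N7 its basic end. It reasoned that the trifluoromethyl group should pull electron density through the ring and make C6 a better acceptor for the hydride H5. The forecaster judged H5 to be the more reactive of the two travelling hydrogens. The forecaster pictured the hydride transfer as the main event of the step. From that activated imine the forecaster inferred a figure for the free energy barrier above the complex of the two partners. At the saddle point the forecaster expected a long H5-C6 contact and an H4-N4 bond close to its starting length, and it guessed a value for each of the two. It concluded that the transition state should stand on the early side of the path.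

The frontier orbitals are the first thing that the structures cannot supply. Partner A has the HOMO of partner A at -7.4 eV at B3LYP-D3(BJ)/def2-SVP and the LUMO of partner A at 0.1 eV at B3LYP-D3(BJ)/def2-SVP. Partner B has the HOMO of partner B at -6.8 eV at B3LYP-D3(BJ)/def2-SVP and the LUMO of partner B at -1.7 eV at B3LYP-D3(BJ)/def2-SVP. The gap from the HOMO of partner A to the LUMO of partner B at B3LYP-D3(BJ)/def2-SVP, 5.7 eV, is smaller than the gap from the HOMO of partner B to the LUMO of partner A at B3LYP-D3(BJ)/def2-SVP, 7.0 eV.

The energy of the step is the next question. What follows is free energy (low modes after Grimme, 1 atm) at ωB97M-V/def2-TZVP on geometries from B3LYP-D3(BJ)/def2-SVP in the gas phase wherever nothing else is named, with each barrier counted from the complex of the two partners. The path has a single stage. The whole step carries a reaction energy of -31.8 kcal/mol in free energy (low modes after Grimme, 1 atm) between the minima at the two ends of the path at ωB97M-V/def2-TZVP//B3LYP-D3(BJ)/def2-SVP in the gas phase. The climb to the saddle point is a barrier in free energy (low modes after Grimme, 1 atm) above the complex of the two partners at ωB97M-V/def2-TZVP//B3LYP-D3(BJ)/def2-SVP in the gas phase that comes to 16.8 kcal/mol. The blind forecast of 19.0 kcal/mol for the barrier in free energy (low modes after Grimme, 1 atm) above the complex of the two partners at ωB97M-V/def2-TZVP//B3LYP-D3(BJ)/def2-SVP in the gas phase was 2.2 kcal/mol too high.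

What does it take to bring the two molecules into that geometry? The electronic distortion energy of partner A at B3LYP-D3(BJ)/def2-SVP in the gas phase, 20.0 kcal/mol, is larger than that of partner B, 10.8 kcal/mol. Opposite these two costs stands an electronic interaction energy of -31.1 kcal/mol between the two distorted partners at the transition state at B3LYP-D3(BJ)/def2-SVP in the gas phase.

Geometry comes next, beginning with the new bond to the imine carbon. The path ends with an H5-C6 distance of 1.11 Å at the product end of the path, and the saddle point has an H5-C6 distance of 1.40 Å at the transition state. The forecast of 1.50 Å for H5-C6 was 0.10 Å too long, which counts as a hit. On the side of partner A, the bond to be broken at N4 starts with an H4-N4 distance of 1.04 Å at the reactant end of the path, and the saddle point has an H4-N4 distance of 1.15 Å at the transition state. The forecast of 1.10 Å for H4-N4 was 0.05 Å too short, which counts as a hit. Two distances remain to be read. At the imine nitrogen the saddle point has an H4-N7 distance of 1.48 Å, beside an H4-N7 distance of 1.01 Å at the product end of the path. At boron the path starts with a B5-H5 distance of 1.23 Å at the reactant end of the path, and the saddle point has a B5-H5 distance of 1.38 Å at the transition state.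

Charge is the next question, and the bonds themselves close the account. Bond orders are Wiberg bond orders in the IAO basis and charges are IAO charges, at B3LYP-D3(BJ)/def2-SVP. Between the two molecules, partner A has given up 0.25 e of charge at the transition state, and partner B has taken up 0.25 e of charge at the transition state. At the imine nitrogen the calculation sets a charge of -0.24 e on N7 at the reactant end of the path beside a charge of -0.39 e on N7 at the transition state. At boron the two points of the path bring a charge of -0.35 e on B5 at the reactant end of the path and a charge of -0.18 e on B5 at the transition state.

How do the bonds to the two hydrogens compare at the saddle point? The bond order of H5-C6 at the transition state, 0.43, is larger than that of H4-N7, 0.28, and the bond order of H4-N4 at the transition state, 0.61, is larger than that of B5-H5, 0.51. Between the heavy atoms, the saddle point has C6-N7 with a bond order of 1.39 at the transition state and B5-N4 with a bond order of 0.91.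

What share of each change in bond order is complete at the saddle point? H5-C6 has made 45% of its change in bond order, and B5-H5 has made 48% of its change in bond order. H4-N7 has made 23% of its change in bond order, and H4-N4 has made 24% of its change in bond order. On average the four forming and breaking bonds stand at 35% of their change in bond order. As for the position of the saddle point on the path, the blind forecast that the transition state would be early holds: the saddle point is early.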